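Fluorine and a cyano group are the two substituents on these reacting molecules, and each sits directly on a reacting atom. In the diene `F/[CH:6]=[CH:7]/[CH:9]=[CH2:1]` the fluorine stands on C6, one terminus of the chain; the other terminus, C1, is an unsubstituted methylene end, and C7 and C9 lie between them. In the alkyne `N#C[C:4]#[CH:3]` the cyano group stands on C4, and its neighbour across the triple bond, C3, carries a hydrogen.

A new ring needs each diene terminus to bond to one alkyne carbon, and two pairings exist. The meta path is drawn as `F/[CH:6]=[CH:7]/[CH:9]=[CH2:1].N#C[C:4]#[CH:3]>>N#C[C:4]1=[CH:3][C@H:6](F)[CH:7]=[CH:9][CH2:1]1`: C1-C4 forms and C6-C3 forms, giving `N#C[C:4]1=[CH:3][C@H:6](F)[CH:7]=[CH:9][CH2:1]1`, where C3 stands between the carbon bearing the fluorine and the carbon bearing the cyano group. The ortho path, `F/[CH:6]=[CH:7]/[CH:9]=[CH2:1].N#C[C:4]#[CH:3]>>N#C[C:4]1=[CH:3][CH2:1][CH:9]=[CH:7][C@H:6]1F`, swaps the partners: C1-C3 forms and C6-C4 forms, giving `N#C[C:4]1=[CH:3][CH2:1][CH:9]=[CH:7][C@H:6]1F`, where the fluorine-bearing and cyano-bearing carbons are bonded directly to each other. The rest of the change is common to both drawings: C9-C7 rises to a double bond, while C1-C9 and C7-C6 drop to single bonds. The triple bond between C3 and C4 ends as a double bond, and the ring closed in either product has six members.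

What could the structures alone say about the two pairings? The forecaster reasoned that the cyano group would polarize the empty orbital of the alkyne. It expected the larger lobe of that orbital to lie on C3. The forecaster thought that the fluorine would polarize the filled orbital of the diene, with the larger terminal lobe on C1. The forecaster argued that the best match would pair these two lobes, and that the C1-C3 bond of the ortho path would do so. It reasoned that the meta path would mismatch the two polarizations. The forecaster expected that the ortho path would have the lower barrier.

Unless something else is named, barriers are counted from the separated molecules and given in electronic energy, in the gas phase, at ωB97M-V/def2-TZVP//B3LYP-D3(BJ)/def2-SVP. The blind forecast that the ortho path would have the lower barrier does not hold: the barrier in electronic energy above the separated molecules at ωB97M-V/def2-TZVP//B3LYP-D3(BJ)/def2-SVP in the gas phase on the meta path, 19.2 kcal/mol, and that on the ortho path, 19.7 kcal/mol, are about the same.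

The transition states come next. The reacting atoms form a ring of six atoms at the transition state of each path. The bond orders are of Wiberg's kind, in the IAO basis and the charges are IAO charges, at B3LYP-D3(BJ)/def2-SVP. As for the position along the path, the transition state is early in both paths. On the meta path the two new bonds are C1-C4 and C6-C3: C1-C4 has covered 21% of the way to its product bond order at the meta transition state, and C6-C3 has covered 35% of the way to its product bond order. On the ortho path the bonds in question are C1-C3 and C6-C4: C1-C3 has covered 37% of the way to its product bond order at the ortho transition state, and C6-C4 has covered 17% of the way to its product bond order.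

With both saddle points in view, the question returns to the energies. Set against each other, the barrier in electronic energy above the separated molecules at ωB97M-V/def2-TZVP//B3LYP-D3(BJ)/def2-SVP in the gas phase of the ortho path and that of the meta path lie 0.5 kcal/mol apart, which counts as about the same. The meta path and the ortho path lie too close to name a winner.

What then distinguishes the two transition states? The new bonds are one place to look: at the ortho transition state, C1-C3 is further along than C6-C4. The charges are another. The two paths are about the same in the charge on C1 and the charge on C6, all at the transition state. At the two alkyne carbons, the meta path has -0.08 e on C4 at the meta transition state and -0.16 e on C3. The ortho path has -0.10 e on C4 at the ortho transition state and -0.14 e on C3.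

Computed from start to product, the reaction energy in electronic energy between the separate, relaxed molecules of the two sides at ωB97M-V/def2-TZVP//B3LYP-D3(BJ)/def2-SVP in the gas phase on the meta path, -67.4 kcal/mol, and that on the ortho path, -67.1 kcal/mol, are about the same. For the barriers once more, in the calculation, the barrier in electronic energy above the separated molecules at B3LYP-D3(BJ)/def2-SVP in the gas phase on the meta path, 13.3 kcal/mol, and that on the ortho path, 12.9 kcal/mol, are about the same.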